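Which groups sit on the reacting atoms? In `C=[CH:6][C:1](=O)[NH2:7]`, C1 carries the carbonyl oxygen, the amide nitrogen N7, which bears H7 among its hydrogens, and the vinyl group through C6. In `[H]/[N:4]=[CH:5]/[CH2:3]C`, N4 carries a hydrogen of its own and a double bond to C5. Next to C5 stands C3, which bears a methyl group and the hydrogen H3.

What must happen between the two sides as drawn? The reaction is `C=[CH:6][C:1](=O)[NH2:7].[H]/[N:4]=[CH:5]/[CH2:3]C>>O=[C:1]=[NH:7].C/[CH:3]=[CH:5]\[NH2:4].C=[CH2:6]`. Two bonds form, H3-C6 and N4-H7. Three break: C3-H3, N7-H7 and C1-C6. C1-N7 rises to a double bond, and so does C3-C5. C5-N4 drops to a single bond. The amide ends as `N=C=O`, the imine ends as `C/[CH:3]=[CH:5]\[NH2:4]`, and the vinyl group, now holding H3, leaves as `C=C`.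

On which geometries does all of this rest? The saddle point and the minima on both sides were optimised at B3LYP-D3(BJ)/def2-SVP, and every other level here is a single point on those geometries. At the saddle point the reacting atoms form a ring of eight atoms.

What does a change of level do to this barrier? Energies are given in electronic energy at B3LYP-D3(BJ)/def2-SVP in the gas phase, unless something else is named, and a barrier is counted from the separated molecules. Three other levels stand beside the geometry's own. With the basis set kept, in electronic energy in the gas phase, the change from B3LYP-D3(BJ)/def2-SVP to B3LYP/def2-SVP//B3LYP-D3(BJ)/def2-SVP raises the barrier, counted from the separated molecules, by 8.0 kcal/mol. The second of the three has a different basis set, and in electronic energy in the gas phase, the change from B3LYP-D3(BJ)/def2-SVP to M06-2X/def2-TZVP//B3LYP-D3(BJ)/def2-SVP raises the barrier, counted from the separated molecules, by 12.0 kcal/mol. The third shares its basis set with the second, and in electronic energy in the gas phase, the change from B3LYP-D3(BJ)/def2-SVP to ωB97M-V/def2-TZVP//B3LYP-D3(BJ)/def2-SVP raises the barrier, counted from the separated molecules, by 14.7 kcal/mol.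

How high does the barrier stand at each level? With the saddle point and the minima on both sides kept as optimised at B3LYP-D3(BJ)/def2-SVP, the barrier in electronic energy above the separated molecules in the gas phase comes to 54.9 kcal/mol at B3LYP-D3(BJ)/def2-SVP, 62.9 kcal/mol at B3LYP/def2-SVP, 66.9 kcal/mol at M06-2X/def2-TZVP and 69.5 kcal/mol at ωB97M-V/def2-TZVP.

And what of the whole step, from the two reactants to the three products? The step carries a 22.5 kcal/mol reaction energy in electronic energy between the separate, relaxed molecules of the two sides at B3LYP-D3(BJ)/def2-SVP in the gas phase. Beside it stands a 19.4 kcal/mol reaction energy in electronic energy between the separate, relaxed molecules of the two sides at B3LYP/def2-SVP//B3LYP-D3(BJ)/def2-SVP in the gas phase. Next comes a 20.0 kcal/mol reaction energy in electronic energy between the separate, relaxed molecules of the two sides at M06-2X/def2-TZVP//B3LYP-D3(BJ)/def2-SVP in the gas phase. The last of the four is a 21.3 kcal/mol reaction energy in electronic energy between the separate, relaxed molecules of the two sides at ωB97M-V/def2-TZVP//B3LYP-D3(BJ)/def2-SVP in the gas phase.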